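Two reactions as drawn: `c1ccc([C+]([CH:5]=[CH2:6])[CH:7]=[CH2:8])cc1>>c1ccc(C2=[CH:7][CH2:8][CH2:6][CH+:5]2)cc1` and `c1cc([C+]([CH:5]=[CH2:6])[CH:7]=[CH2:8])co1>>c1cc(C2=[CH:7][CH2:8][CH2:6][CH+:5]2)co1`.

The two reactions shown share their class: either one, taken from left to right as drawn, is a 4 pi electrocyclic ring closure of a pentadienyl cation.

The phenyl member and the 3-furyl member share one carbon frame. On the left-hand side of each stands an open cation: an unlabelled carbon carries the formal positive charge and bears two vinyl arms, C5 with C6 and C7 with C8, plus the aryl group. On the right-hand side stands a cyclic cation: a five-membered all-carbon ring with one double bond in it and a formal positive charge on a ring carbon. Going by the labels, the right-hand side has a new single bond, C6-C8, and this bond closes the ring. C6-C5 drops to a single bond, and so does C7-C8. The ring double bond joins the unlabelled carbon to C7, and the formal charge stands on C5.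

The one group that is changed is the aryl ring: a benzene ring in the phenyl member, and in the 3-furyl member a furan ring attached through a carbon that has no bond to the ring oxygen. On the left-hand side it sits on the cationic carbon, next to C5 and C7. On the right-hand side it sits on that same carbon, now a ring atom at the double bond, next to C5 and C7 and further off from C6-C8.

Reaction energies are ranked with their signs, the more negative being the lower, and not ranked at 1.0 kcal/mol or less apart; the four numbers rest on the structures optimised at B3LYP-D3(BJ)/def2-SVP; neither the kind of energy nor the medium changes: each number is an electronic reaction energy in the gas phase; for both members the reaction energy is taken between the reactant and the product, each at its lowest located minimum, right-hand side less left-hand side.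

At B3LYP/def2-SVP the reaction energy of the phenyl member is -10.2 kcal/mol and that of the 3-furyl member -8.1 kcal/mol; the difference comes to 2.1 kcal/mol, and the lower value belongs to the phenyl member.

The reaction energies at B3LYP-D3(BJ)/def2-SVP are -9.5 kcal/mol (the phenyl member) and -7.4 kcal/mol (the 3-furyl member); the two differ by 2.1 kcal/mol, with the phenyl member the lower.

The difference, the 3-furyl member's reaction energy less the phenyl member's, is what a formal exchange would cost or give: the 3-furyl member's reaction forwards together with the phenyl member's backwards.

As the level changes, the phenyl member's reaction energy shifts by +0.7 kcal/mol, the 3-furyl member's by +0.7 kcal/mol; the difference is +2.1 kcal/mol both times: unchanged to the tenth.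

For 44 pairs from 31 reactions of the class, the median shift of a reaction energy is 0.7 kcal/mol in size, the median change of a difference 0.4 kcal/mol; eight in ten differences change by 0.8 kcal/mol or less; of 42 pairs with a lower member at B3LYP/def2-SVP, that member is still the lower at B3LYP-D3(BJ)/def2-SVP in 42, the other one in none, and the call is too close in none; that count includes this pair.

If a further pair from the class is to be judged, the difference at B3LYP/def2-SVP serves as the estimate at B3LYP-D3(BJ)/def2-SVP, to within 0.8 kcal/mol eight times out of ten; the ranking is kept in 42 of 42 ranked pairs; single reaction energies are shifted more, but less than twice as much: 0.7 kcal/mol against 0.4 kcal/mol in the median; the 0.8 kcal/mol reflects how the differences scatter, not how accurate either level is.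

The rule holds exactly here: the difference is the same to the tenth at both settings; the ranking is the same both times: the phenyl member lies lower at B3LYP/def2-SVP and at B3LYP-D3(BJ)/def2-SVP.

How often such an estimate holds was counted on some computed cases of the class; for further cases it may hold less often.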